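Notes to self on this step, starting from the drawing: `c1coc([C:2]#[N+:1][N-:9][CH:5]=[CH2:8])n1>>c1coc([C:2]2=[N:1][N:9]=[CH:5][CH2:8]2)n1`. C2 carries an oxazole ring and is drawn with a triple bond to N1. N1 has the positive formal charge, its neighbour N9 has the negative one, and N9 carries the vinyl group, with C5 attached to N9 and C8 as the methylene end. The chain runs C2, N1, N9, C5, C8, and its two end carbons are the ones that have to meet. The product `[CH:5]1=[N:9][N:1]=[C:2](c2ncco2)[CH2:8]1` has a new five-membered ring, with the oxazole ring still attached and no formal charges left. Bond by bond: C2-C8 is the new bond. C5-C8 drops to a single bond, and N9-C5 rises to a double bond. C2-N1 is drawn triple on the left and double on the right. No hydrogen moves as drawn: C5 keeps one and C8 keeps two. The step drawn here, read from left to right, is a 1,5-electrocyclisation of an N-vinyl nitrile imine.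

Three things stay open. How high is the saddle point between these two ends? How much does that height move when the structures stay fixed and only the method changes? And what energy separates the two ends of the path?

What follows is electronic energy at ωB97M-V/def2-TZVP on geometries from B3LYP-D3(BJ)/def2-SVP in the gas phase wherever nothing else is named, with each barrier counted from the reactant at its lowest located minimum. On that convention the step has a barrier of 13.2 kcal/mol in electronic energy above the reactant at its lowest located minimum at ωB97M-V/def2-TZVP//B3LYP-D3(BJ)/def2-SVP in the gas phase. Note for later: the barrier of this one saddle point is several numbers, all correct, depending on how it is quoted. Same structures, other methods, then. With the saddle point and the minima on both sides kept as optimised at B3LYP-D3(BJ)/def2-SVP, the barrier in electronic energy above the reactant at its lowest located minimum in the gas phase comes to 17.4 kcal/mol at B3LYP-D3(BJ)/def2-SVP, 16.1 kcal/mol at B3LYP-D3(BJ)/def2-TZVP, 17.2 kcal/mol at PBE0-D3(BJ)/def2-SVP, 17.1 kcal/mol at ωB97X-D/def2-SVP and 13.2 kcal/mol at ωB97M-V/def2-TZVP. Next, each one against the level of the geometries themselves. Keeping the functional and changing the basis set, going from B3LYP-D3(BJ)/def2-SVP to B3LYP-D3(BJ)/def2-TZVP//B3LYP-D3(BJ)/def2-SVP, in electronic energy in the gas phase, lowers the barrier, counted from the reactant at its lowest located minimum, by 1.3 kcal/mol. Keeping the basis set and swapping the functional, going from B3LYP-D3(BJ)/def2-SVP to PBE0-D3(BJ)/def2-SVP//B3LYP-D3(BJ)/def2-SVP, in electronic energy in the gas phase, moves the barrier, counted from the reactant at its lowest located minimum, by 0.2 kcal/mol, which counts as about the same. With a third functional on that same basis set, going from B3LYP-D3(BJ)/def2-SVP to ωB97X-D/def2-SVP//B3LYP-D3(BJ)/def2-SVP, in electronic energy in the gas phase, moves the barrier, counted from the reactant at its lowest located minimum, by 0.3 kcal/mol, which counts as about the same.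

Where does the step lead? It ends at the ring in the drawing, and the energy between the two ends is the last thing to note down. The step has a reaction energy in electronic energy between the minima at the two ends of the path at B3LYP-D3(BJ)/def2-SVP in the gas phase that comes to -41.2 kcal/mol. The step also has a reaction energy in electronic energy between the minima at the two ends of the path at ωB97M-V/def2-TZVP//B3LYP-D3(BJ)/def2-SVP in the gas phase that comes to -53.6 kcal/mol.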